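`Nc1n[o:5][cH:6][cH:9]1`

A: Two bonds to hydrogen carry this step. C9-H9 breaks and C6-H9 forms. The starting ring is `Nc1n[o:5][cH:6][cH:9]1`, and what comes out is `NC1=[C+:9][CH2:6][O:5][N-]1`.

B: Let me read the atoms off the drawing. C9 and C6 are ring neighbours, C6 is bonded to the ring oxygen O5, and C9 sits beside the carbon that bears the amino group. H9 therefore moves from one carbon to the adjacent one.

A: Yes. The reacting atoms C9, H9 and C6 form a ring of three atoms at the transition state. In the product as drawn, C6 holds two hydrogens, C9 holds none and bears a positive formal charge, and the ring nitrogen bears a negative one.

B: Then here are my questions. Where on the way from reactant to product does the transition state lie? How high is it? How do the two bonds to H9 stand relative to each other at the top? And does the path contain any pause?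

A: Two conventions are needed for that. On energies, unless something else is named, an energy here is an electronic energy at B3LYP-D3(BJ)/def2-SVP in the gas phase, and a barrier is counted from the minimum at the reactant end of the path. On bonding, bond orders are Wiberg bond orders in the IAO basis.

B: Fine. Take the pause question now.

A: The calculation finds that the path runs in one stage.

B: Then show me H9 somewhere in the middle, where it has a hold on both carbons. What are the two distances and the energy there?

A: The calculation gives such a point: 52% into the stretch of the path in which the bonds change, the electronic energy at B3LYP-D3(BJ)/def2-SVP in the gas phase stands at 75.4 kcal/mol above the minimum at the reactant end of the path; C6-H9 is 1.25 Å long (bond order 0.51), C9-H9 is 1.41 Å long (0.38).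

B: And where does each bond pass its own midpoint?

A: By the computed bond orders, C9-H9 is half changed at 44% of the stretch of the path in which the bonds change, and C6-H9 is half changed at 47% of that stretch.

B: Now the top itself. Where is it?

A: According to the calculation, the transition state comes at 68% of that stretch. As a verdict on its position, judged by how far the bond changes have come, the transition state is late.

B: And the two bonds to H9 at that place?

A: The calculation finds that C9-H9 and C6-H9 are about equally far along at the transition state.

B: How high is the top?

A: The path itself yields a barrier of 77.0 kcal/mol in electronic energy above the minimum at the reactant end of the path at B3LYP-D3(BJ)/def2-SVP in the gas phase. A single-point energy on the same geometries yields a barrier of 74.8 kcal/mol in electronic energy above the minimum at the reactant end of the path at ωB97M-V/def2-TZVP//B3LYP-D3(BJ)/def2-SVP in the gas phase.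

B: One thing remains. Beyond the top, H9 belongs to C6 in the drawn product. What do the contact to C9 and the energy look like close to the end of the stretch?

A: There the calculation shows the following state of the molecule: 95% into the stretch of the path in which the bonds change, the electronic energy at B3LYP-D3(BJ)/def2-SVP in the gas phase stands at 75.3 kcal/mol above the minimum at the reactant end of the path; C6-H9 is 1.13 Å long (bond order 0.83), C9-H9 is 1.89 Å long (0.09).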